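A: Two starting molecules as drawn: `N#C[c:8]1nc[cH:5][nH:4]1` and `C[c:10]1[n:1][c:11](C)[nH][c:12]1O`.
B: Describe the ring around C8 and the group it bears.
A: The first molecule is an imidazole, a five-membered ring with two nitrogen atoms and three carbon atoms. C8 lies between the two nitrogens and bears a cyano group. N4 is the ring nitrogen that carries a hydrogen. Its other neighbour in the ring is C5, which carries H5. The remaining ring carbon holds a hydrogen of its own, and the remaining ring nitrogen holds none.
B: Now the groups on C10, C11 and C12.
A: The second molecule is an imidazole too, with a substituent on every ring carbon. C10 bears a methyl group, C11 bears another methyl group, and C12 bears a hydroxyl group. N1 is the bare ring nitrogen and joins C10 to C11. The nitrogen with a hydrogen, which has no label, joins C11 to C12, and C12 is bonded to C10 to complete the ring.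
B: Show where H5 ends up.
A: The first reaction as drawn is `N#C[c:8]1nc[cH:5][nH:4]1>>N#C[C:8]1=NC=[C-:5][NH2+:4]1`. H5 leaves C5 and lands on the neighbouring N4. C5-H5 breaks and N4-H5 forms. In the product N4 holds two hydrogens and a formal positive charge, while C5 holds no hydrogen and a formal negative charge.
B: The cyano group on C8 takes no part in the drawing, then.
A: It is written identically on both sides. One bond forms, one bond breaks, and the ring keeps its five members. The product is an isomer of the starting molecule, with two opposite formal charges on neighbouring ring atoms.
B: Turn to C11 and C12, which are not bonded at the start.
A: The second reaction is `C[c:10]1[n:1][c:11](C)[nH][c:12]1O>>C[C:10]1=[N:1][C:11]2(C)N[C:12]12O`. C12-C11 forms across the ring, and nothing breaks. The unlabelled nitrogen already joins these two carbons, so the new bond closes a small ring. The product is bicyclic: a three-membered ring and a four-membered ring share the new bond. In the product C10 and N1 are drawn with a double bond between them, and C11 and C12 each have four single bonds.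
B: Which hydrogen atoms on the methyl groups, the hydroxyl group or the ring nitrogen change partners?
A: None of them. The two methyl groups, the hydroxyl group and the hydrogen on nitrogen are written in the product where they stood at the start.
B: Compare the two rings and their groups.
A: Each starting ring is an imidazole with one hydrogen-bearing nitrogen and one bare nitrogen. Each reaction turns a single molecule into a single isomer, and the substituents outside the ring are written unchanged. They differ in several ways. One ring bears a cyano group and two hydrogens on ring carbon; the other bears two methyl groups and a hydroxyl group, with its ring carbons free of hydrogen. One product keeps a single ring and shows two formal charges; the other product is drawn uncharged and has two fused rings. One drawing moves a hydrogen between neighbouring ring atoms; the other joins two ring carbons that a nitrogen kept apart. Read off the drawings, in the first reaction a hydrogen is among the atoms whose bonds form or break, in the second reaction none is; both start from one molecule and end as one.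
B: State the method, then return to the bond from C5 to H5.
A: The level is ωB97M-V/def2-TZVP on geometries from B3LYP-D3(BJ)/def2-SVP in the gas phase throughout; each barrier is counted from the minimum at the reactant end of the path. Zero-point and thermal terms come from a frequency calculation at B3LYP-D3(BJ)/def2-SVP, at 298.15 K. The first reaction's barrier in kcal/mol: electronic energy 95.2; with zero-point energy 91.1; enthalpy 91.2; free energy (harmonic, 1 atm) 91.0; free energy (low modes after Grimme, 1 M) 91.0. From electronic energy to free energy, the second reaction's barrier in kcal/mol reads 99.1 (electronic energy), 96.4 (zero-point energy added), 96.2 (enthalpy), 96.3 (free energy, harmonic, 1 atm), 96.6 (free energy, low modes after Grimme, 1 M). From 1 atm to 1 M neither free-energy barrier moves: in each reaction one species becomes one saddle point. What is left of the last step once the standard state is set aside, about 0.0 in the first reaction and about +0.2 kcal/mol in the second, is the low modes' treatment after Grimme.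
B: Go back to H5 and its two partners, and to the new carbon-carbon bond.
A: For the hydrogen shift and the ring closure side by side, adding zero-point energy moves the first reaction's barrier by -4.1 and the second reaction's by -2.7 kcal/mol: the first reaction's step is the lower by 1.4 kcal/mol. Counting bonds to hydrogen off the drawings gives three in the cyano imidazole and eight in the dimethyl hydroxy one, and the first reaction has three modes above 2,500 cm-1 in the reactant and two at the saddle point; the second has eight and eight; in both the first count equals the number of bonds to hydrogen atoms. C5-H5 is the bond to hydrogen that breaks, and of the two zero-point steps the modes above 2,500 cm-1 give -4.9 in the first reaction and -0.2 kcal/mol in the second, 4.7 kcal/mol apart, the lower in the first reaction; all other modes together give +0.8 in the first and -2.5 kcal/mol in the second. Among pairs with a moving hydrogen on one side, the zero-point step is the lower where a hydrogen is among the atoms whose bonds form or break, as in 79 of 100 pairs of this kind. In the first reaction the bond to hydrogen that is being broken has lost its stiff stretch at the saddle point: that motion has become the way over the barrier; half a quantum of a stretch near 3,000 cm-1, some 4 kcal/mol, is no longer there to be paid.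
B: Place the move of H5 from C5 to N4 beside other moves of its kind.
A: Hydrogen goes from carbon to nitrogen here, and -4.1 kcal/mol is the first reaction's zero-point step; the 624 reactions from one molecule, where a hydrogen goes from carbon to nitrogen, have a median of -3.9, with the first tenth at -4.9 and the last at -3.1 kcal/mol: it lies between the two tenths. Ring closure between two carbons leaves every hydrogen in place, and -2.7 kcal/mol is the second reaction's zero-point step; the 5,257 reactions from one molecule with no hydrogen among the atoms whose bonds form or break have a median of -1.9, with the first tenth at -3.3 and the last at -0.8 kcal/mol: it lies between the two tenths.
B: End with the cyano imidazole and the hydroxyl-bearing one side by side.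
A: Taking the hydrogen shift and the ring closure as a pair, in electronic energy the second reaction's barrier is the higher by 3.9 kcal/mol, in free energy (low modes after Grimme, 1 M) by 5.6 kcal/mol: the gap has grown by 1.7 kcal/mol.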